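Student: How do these two molecules become one ring, and what does that cost?

Tutor: Where between reactants and product does the transition state lie? To reach that, begin with the drawing: `C[C:2]#[N+:8][O-:3].CCO[C:4]#[CH:9]>>CCO[c:4]1[c:2](C)[n:8][o:3][cH:9]1`. As drawn, from left to right, this step is a 1,3-dipolar cycloaddition of a nitrile oxide to an alkyne. Partner A is `C[C:2]#[N+:8][O-:3]`, which bears C2, O3 and N8, and partner B is `[CH:9]#[C:4]OCC`, which bears C4 and C9.

Read the structures atom by atom. In partner A, C2 carries a methyl group and is triple-bonded to N8, which bears a formal positive charge; O3, on N8, bears a formal negative charge. In partner B, C4 and C9 share a triple bond; C4 carries the ethoxy group and C9 carries a hydrogen. The product is a ring of five atoms, C4, C2, N8, O3 and C9, with the formal charges gone. Two bonds form, C2-C4 and O3-C9, and as drawn none breaks. So the carbon with the methyl group ends up joined to the carbon with the ethoxy group, and the oxygen ends up on the carbon with the hydrogen.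

That leaves open questions. How long are the new bonds at the transition state? How far has each come? Which pairing of frontier orbitals has the narrower gap? What does it cost to bend each partner into shape, and where does the step finish?

Take the lengths. The optimised saddle point has C2-C4 at 2.20 Å and O3-C9 at 2.36 Å at the transition state. At the other end of the path stand a C2-C4 distance of 1.43 Å at the product end of the path and an O3-C9 distance of 1.35 Å.

A second yardstick is the bond order. By bond order is meant the Wiberg bond order in the IAO basis, by charge the IAO charge. With that yardstick, C2-C4 stands at 22% of its change in bond order at the transition state, and O3-C9 stands at 18% of its change in bond order. Is one of the new bonds ahead of the other? At the transition state, C2-C4 and O3-C9 are about equally far along. Inside the partners, the saddle point carries a bond order of 1.42 for N8-O3 at the transition state, a bond order of 2.13 for C2-N8 and a bond order of 2.49 for C4-C9.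

Now back to the opening question. On average the two forming bonds stand at 20% of their change in bond order. This is an early transition state. And how many stages are there? The path has a single stage.

Next, the frontier orbitals of the two partners. The setting, unless another is named: electronic energy, B3LYP-D3(BJ)/def2-SVP, the gas phase, with a barrier measured from the separated molecules. The gap from the HOMO of partner A to the LUMO of partner B, 8.2 eV, is larger than the gap from the HOMO of partner B to the LUMO of partner A, 7.3 eV.

What about the price of bending? The electronic distortion energy of partner B at B3LYP-D3(BJ)/def2-SVP in the gas phase, 7.7 kcal/mol, is smaller than that of partner A, 16.9 kcal/mol. The barrier then comes from three terms: the 16.9 kcal/mol of electronic energy to distort partner A, the 7.7 kcal/mol of electronic energy to distort partner B and the electronic interaction energy of -13.1 kcal/mol between them add up to the barrier of 11.5 kcal/mol in electronic energy above the separated molecules at B3LYP-D3(BJ)/def2-SVP in the gas phase.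

Where does the step finish? It ends with a reaction energy that comes to -83.9 kcal/mol in electronic energy between the separate, relaxed molecules of the two sides at B3LYP-D3(BJ)/def2-SVP in the gas phase.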